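`C=C/[CH:5]=[N+:8](\C)[CH2-:6].Cl[C:2]#[CH:1]>>C=C[C@@H:5]1[N:8](C)[CH2:6][CH:1]=[C:2]1Cl`

`C/[N+:8]([CH2-:6])=[CH:5]\[C:9](C)=O.Cl[C:2]#[CH:1]>>C[N:8]1[CH2:6][CH:1]=[C:2](Cl)[C@@H:5]1[C:9](C)=O`

The pair shown is made of two reactions of a single class: from left to right as drawn, a 1,3-dipolar cycloaddition of an azomethine ylide to an alkyne each time.

Same core in both: on the left-hand side an azomethine ylide and the alkyne, on the right-hand side one molecule with a five-membered ring. The alkyne is one and the same in the two reactions, with chlorine on C2 and hydrogen on C1. The ylide has the three-atom chain C5, N8, C6: C5 and N8 are joined by a double bond, N8 has a formal plus charge, and C6 is a methylene end with a formal minus charge. The ring on the right-hand side runs C5, N8, C6, C1, C2 and has no formal charges. New on the right-hand side of both reactions: the bonds C5-C2 and C6-C1. Gone: one bond of the carbon-carbon triple bond, leaving C2-C1 a double bond in the ring, and one bond of the double bond between C5 and N8, which is single there. The changed group is the one on C5: a vinyl group in the vinyl member, an acetyl group attached through C9 in the acetyl member. On both sides it sits directly on an atom whose bonds change: the ylide's C5 on the left, the ring carbon C5 between N8 and C2 on the right.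

A reaction energy is, for both members, the difference between the separate, relaxed molecules of the two sides, left-hand side subtracted from right-hand side; structures are not part of the comparison: reactants and products are those optimised at B3LYP-D3(BJ)/def2-SVP for both levels; the four reaction energies are electronic energies, computed for the gas phase; which member has the lower, that is the more negative, reaction energy is said only for differences above 1.0 kcal/mol.

The vinyl member has a reaction energy of -85.2 kcal/mol at B3LYP-D3(BJ)/def2-SVP, the acetyl member one of -76.5 kcal/mol; the difference comes to 8.7 kcal/mol, and the lower value belongs to the vinyl member.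

The vinyl member's reaction energy at ωB97M-V/def2-TZVP amounts to -91.2 kcal/mol, the acetyl member's to -80.2 kcal/mol: a difference of 11.0 kcal/mol, and the vinyl member lies lower.

On paper, the acetyl member's reaction forwards and the vinyl member's backwards add up to an exchange, whose energy is the acetyl member's reaction energy less the vinyl member's.

From B3LYP-D3(BJ)/def2-SVP to ωB97M-V/def2-TZVP, -6.0 kcal/mol is the shift of the vinyl member's reaction energy and -3.7 kcal/mol that of the acetyl member's; the difference was +8.7 kcal/mol and becomes +11.0 kcal/mol: a change of 2.3 kcal/mol.

Within the class (545 counted pairs from 374 reactions), a pair's difference changes by a median of 0.8 kcal/mol, against 3.6 kcal/mol for a reaction energy alone, both as sizes; in eight pairs out of ten the change is 1.9 kcal/mol or less; 468 pairs can be ranked at B3LYP-D3(BJ)/def2-SVP, and at ωB97M-V/def2-TZVP the ranking is unchanged in 447, reversed in none and lost, as too close, in 21; that count includes this pair.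

On a further pair from this class, the difference at B3LYP-D3(BJ)/def2-SVP is kept as the estimate at ωB97M-V/def2-TZVP, with 1.9 kcal/mol either way covering eight cases out of ten; in 447 of the 468 ranked pairs the lower member stays the same; the 0.8 kcal/mol of a difference compares with 3.6 kcal/mol for a reaction energy on its own: at least double; what is measured is the change of level, not the error of either level.

Carried over unchanged, this pair's difference would be off by 2.3 kcal/mol, outside the 1.9 kcal/mol allowed; the vinyl member stays the lower member, at B3LYP-D3(BJ)/def2-SVP and at ωB97M-V/def2-TZVP.

How often such an estimate holds was counted on some computed cases of the class; for further cases it may hold less often.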